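Student: How high is the barrier for splitting `C[C@H](O)C(C)(C)C=O` into `CC(C)=C(C)O` and `C=O`, and what does the transition state look like?

Tutor: Let me start with what a forecaster thought on seeing only the drawn structures. The forecaster reasoned that the hydrogen would travel across a ring of only four atoms. It reasoned that such a transfer should have poor orbital overlap, so the barrier should be very high. The forecaster thought that the hydroxyl group on the carbinol carbon would make the migrating hydrogen hydridic, and that the aldehyde carbon would accept it. The two methyl groups were expected to stabilise the developing double bond. In the forecaster's view these helps would count for less than the geometric constraint. The forecaster also judged that the products should lie above the reactant in energy. From this it pictured a saddle point where the carbon-carbon bond to the aldehyde group would already be long, and it expected the old bond to hydrogen to be stretched substantially yet incompletely. With both changes under way, the forecaster concluded that the transition state would be central.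

Now let us fix the atoms, using the labelled reaction `C[C:6](C)([CH:1]=O)[C@H:5](C)O>>C[C:6](C)=[C:5](C)O.O=[CH2:1]`. H5 begins on C5, the carbon that carries the hydroxyl group. C5 is joined to the quaternary carbon C6, and C6 carries the aldehyde carbon C1. C5-H5 breaks, C1-H5 forms and C6-C1 breaks. C6-C5 rises to a double bond. The reacting atoms C5, C6, C1 and H5 make up the ring of four atoms at the transition state.

Take the geometry bond by bond. The bond that releases the hydrogen starts as C5-H5 measuring 1.11 Å at the reactant end of the path, and the optimised saddle point has C5-H5 measuring 1.75 Å at the transition state. On that distance, the forecast of 1.45 Å for C5-H5 was 0.30 Å too short. The hydrogen's new partner is already close, with C1-H5 measuring 1.25 Å. Next comes the carbon-carbon bond, which begins as C6-C1 measuring 1.52 Å at the reactant end of the path and appears in the saddle point as C6-C1 measuring 1.64 Å at the transition state. The forecast of 2.15 Å for C6-C1 was 0.51 Å too long.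

For the energy we need a convention: barriers are counted from the minimum at the reactant end of the path; unless something else is named they are given in electronic energy, in the gas phase, at ωB97M-V/def2-TZVP//B3LYP-D3(BJ)/def2-SVP. The climb comes out in the calculation as a 62.4 kcal/mol barrier in electronic energy above the minimum at the reactant end of the path at ωB97M-V/def2-TZVP//B3LYP-D3(BJ)/def2-SVP in the gas phase. Set against that figure, the blind forecast of 65.0 kcal/mol for the barrier in electronic energy above the minimum at the reactant end of the path at ωB97M-V/def2-TZVP//B3LYP-D3(BJ)/def2-SVP in the gas phase was 2.6 kcal/mol too high.

How far has each bond come at the top? A word on terms: by bond order is meant the Wiberg bond order in the IAO basis, by charge the IAO charge, at B3LYP-D3(BJ)/def2-SVP. For the two bonds to hydrogen, C5-H5 has made 78% of its change in bond order at the transition state, and C1-H5 has made 71% of its change in bond order. For the carbon-carbon bond, C6-C1 has made 18% of its change in bond order. Averaged over them, the three forming and breaking bonds have made 56% of their change in bond order on average. As for where the saddle point lies along the path, the blind forecast that the transition state would be central holds: this is a central transition state.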